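The bonds to be made and broken stand in the labels of `CC(C)(C)[C:1]#[N+:10][CH-:7]/[CH:9]=[CH:5]\[CH3:8]>>CC(C)(C)/[CH:1]=[N:10]/[CH:7]=[CH:9]\[CH:5]=[CH2:8]`: H8-C1 forms and H8-C8 breaks.

The step drawn here, read from left to right, is a [1,6] shift of hydrogen from a methyl group, cis to the dipole on the far carbon of the vinyl group, to the nitrile carbon of a C-vinyl nitrile ylide, giving a 2-azatriene.

What does the reactant carry at the reacting atoms? C1 bears a tert-butyl group and a triple bond to N10, and it holds no hydrogen. N10 has the positive formal charge. The negative formal charge stands on C7, the carbon joined to N10, and C7 is bonded to C9. C9 and C5 share a cis double bond, and C8, the methyl carbon on C5, holds H8 as one of its three hydrogens.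

What is new in the product? C1 bears the former H8 and the tert-butyl group, with a double bond to N10, and both formal charges are gone. C8 is a terminal methylene carbon with two hydrogens. C8-C5 rises to a double bond, C9-C7 rises to a double bond, and C5-C9 drops to a single bond.

On geometries from B3LYP-D3(BJ)/def2-SVP throughout: electronic energies in the gas phase, with barriers from the reactant at its lowest located minimum.

The barrier of this step: 12.3 kcal/mol at B3LYP-D3(BJ)/def2-SVP; 13.8 kcal/mol at B3LYP-D3(BJ)/def2-TZVP; the move, +1.5 kcal/mol. Computed alike, 166 steps of its class show a median move of +1.4 kcal/mol; between +1.1 kcal/mol and +1.7 kcal/mol fall eight of ten moves: this step lies inside that span. On a next step computed alike the B3LYP-D3(BJ)/def2-SVP barrier and the class's median together estimate the barrier that B3LYP-D3(BJ)/def2-TZVP would give, allowance 0.3 kcal/mol: in the class itself that held for eight of ten or more of the steps. Left as it stands, this step's 12.3 kcal/mol at B3LYP-D3(BJ)/def2-SVP lies 1.5 kcal/mol from its barrier at B3LYP-D3(BJ)/def2-TZVP; the sum comes to 13.7 kcal/mol with the median, 0.1 kcal/mol away: within the allowance. This step belongs to the 166 steps counted.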